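Exam question: trace the step `COc1cccc(/[CH:8]=[CH:3]/[CH2:1][O:4][CH:9]=[CH2:6])c1>>COc1cccc([C@@H:8]([CH2:6][CH:9]=[O:4])[CH:3]=[CH2:1])c1` along its path, from the reactant end to the product end.

The ring of atoms in which the bonds change runs C8, C3, C1, O4, C9, C6 and back to C8: the reacting atoms form a ring of six, and at the transition state these six lie roughly as in the boat form of cyclohexane, and not as in its chair form. In the reactant as drawn this ring is open: a chain runs from C8 through C3, C1, O4 and C9 to C6, and its two ends, C6 and C8, are unbonded. C8 and C3 are joined by a double bond, and C8 bears the benzene ring, which carries a methoxy group meta to the chain. C1 is a methylene group between C3 and O4. C9 and C6 are joined by another double bond, and C6 is a methylene end.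

In the product as drawn, C8 is bonded to C6, to C3 and to the benzene ring. C3 and C1 form a terminal vinyl group, and C9 and O4 form an aldehyde group. Setting the two sides against each other, C6-C8 forms and O4-C1 breaks. C9-O4 rises to a double bond, and C1-C3 rises to a double bond. C6-C9 drops to a single bond, and C3-C8 drops to a single bond.

The step drawn here, read from left to right, is a Claisen-type [3,3]-sigmatropic rearrangement of an allyl vinyl or allyl aryl ether, sulfide or amine.

Next comes the path itself. The bond orders are of Wiberg's kind, in the IAO basis. The level is B3LYP-D3(BJ)/def2-SVP in the gas phase and the energies are given in electronic energy, unless something else is named; a barrier is counted from the minimum at the reactant end of the path. The bonds to read along it are C6-C8 and O4-C1. At 2% of the stretch of the path in which the bonds change the electronic energy at B3LYP-D3(BJ)/def2-SVP in the gas phase is 15.9 kcal/mol above the minimum at the reactant end of the path, with C6-C8 at 2.75 Å (bond order 0.03), O4-C1 at 1.51 Å (0.85).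

How high is the barrier? The calculation finds a barrier of 30.3 kcal/mol in electronic energy above the minimum at the reactant end of the path at B3LYP-D3(BJ)/def2-SVP in the gas phase. Beside it stands a barrier of 36.9 kcal/mol in electronic energy above the minimum at the reactant end of the path at ωB97M-V/def2-TZVP//B3LYP-D3(BJ)/def2-SVP in the gas phase.

Where does the transition state lie? The transition state comes at 42% of the stretch of the path in which the bonds change. The two forming and breaking bonds have made 46% of their change in bond order at the transition state, on average: by that measure (under 40% early, over 60% late) it is central; where it lies on the way, in per cent of the stretch, is another measure.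

Do C6-C8 and O4-C1 change together or one after the other? Along the path O4-C1 changes before C6-C8. O4-C1 is half changed at 32% of the stretch of the path in which the bonds change, and C6-C8 is half changed at 61% of that stretch. O4-C1 is further along than C6-C8 at the transition state. The path has a single stage.

C6, C8, O4 and C1 are the atoms to look at once more. At 51% of the stretch of the path in which the bonds change the electronic energy at B3LYP-D3(BJ)/def2-SVP in the gas phase is 29.5 kcal/mol above the minimum at the reactant end of the path, with C6-C8 at 2.37 Å (bond order 0.37), O4-C1 at 2.17 Å (0.22). At 51% of that stretch the path is not yet at its end: the energy there lies 40.9 kcal/mol above the minimum at the product end of the path. The calculation gives a reaction energy of -11.4 kcal/mol in electronic energy between the minima at the two ends of the path at B3LYP-D3(BJ)/def2-SVP in the gas phase.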